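Take the drawing in front of you and read off what sits on the reacting atoms. Here is the step, with those atoms labelled: `[BH3-:6][NH3+:5].N#Cc1cccc([CH:4]=[O:1])c1>>[BH2:6][NH2:5].N#Cc1cccc([CH2:4][OH:1])c1`.

What do you see on the left? One molecule is `[BH3-:6][NH3+:5]`, a boron joined to a nitrogen with three hydrogens on each. The boron, B6, bears a formal minus charge and the nitrogen, N5, a formal plus charge. Of the six hydrogens, two are named here after the atoms they start on: H6 sits on B6 and H5 sits on N5.

The other molecule is `N#Cc1cccc([CH:4]=[O:1])c1`, a benzene ring with two substituents and one ring carbon between them. One substituent is the cyano group, which stands unchanged on the right-hand side. The other is the aldehyde group: C4 is attached to the ring, carries one hydrogen and is double-bonded to O1.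

Now, what must change? On the right you find `N#Cc1cccc([CH2:4][OH:1])c1`, where the aldehyde group has become a primary alcohol group. C4 carried one hydrogen and now carries two, the new one being H6, so H6-C4 forms. O1 carried no hydrogen and now carries H5, so H5-O1 forms. C4-O1 drops to a single bond.

And where do those two hydrogens come from? H6 comes from B6, so B6-H6 breaks, and H5 comes from N5, so H5-N5 breaks. That leaves `[BH2:6][NH2:5]`, with two hydrogens on each of B6 and N5 and no formal charges. You can see the pairing: the hydrogen from boron ends on carbon, and the hydrogen from nitrogen ends on oxygen. Four atoms of the boron-nitrogen molecule and two of the aldehyde group take part, all in the same step.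

How high is the pass for this step?

Each number in a solvent rests on single points at the gas-phase geometries, in electronic energy at B3LYP-D3(BJ)/def2-SVP, and is set against the gas phase; the barrier is counted from the complex of the two partners; up to 0.5 kcal/mol counts as about the same.

For this saddle point the calculation finds a barrier of 12.1 kcal/mol in the gas phase.

In acetonitrile the conductor-like model raises the barrier by 3.0 kcal/mol and SMD raises it by 4.2 kcal/mol.

In toluene the conductor-like model raises the barrier by 1.6 kcal/mol and SMD raises it by 2.0 kcal/mol.

In the conductor-like model the barrier comes out 1.4 kcal/mol higher in acetonitrile than in toluene.

By charge is meant the IAO charge.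

The named atoms are, as drawn, B6 and N5 with their hydrogens H6 and H5, and C4 and O1 of the aldehyde group: H5-O1 and H6-C4 form, H5-N5 and B6-H6 break, and C4-O1 drops to a single bond.

At the transition state the named atoms bear about as much charge, signs aside, as at the reactant end of the path.

Take 100 steps computed alike whose named atoms bear about as much charge, signs aside, at the transition state: acetonitrile in the conductor-like model lowers the barrier in 54 of them, leaves it about the same in 33 and raises it in 13; this step is among the 13 with the higher barrier; in SMD acetonitrile raises this step's barrier.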